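Only the structures, the bonds that change, the level and the medium lay open to the forecaster, and to the forecaster every number of the calculation stayed hidden. The step as drawn is `C=C[C:4]#[N+:6][O-:1].CC(=O)[C:8]1=[CH:5]C(=O)C=CC1=O>>C=C[C:4]1=[N:6][O:1][C@:8]2(C(C)=O)C(=O)C=CC(=O)[C@H:5]12`. As drawn, from left to right, this step is a 1,3-dipolar cycloaddition of a nitrile oxide to an alkene. Partner A is `C=C[C:4]#[N+:6][O-:1]`, which bears O1, C4 and N6, and partner B is `CC(=O)[C:8]1=[CH:5]C(=O)C=CC1=O`, which bears C5 and C8.

In partner A a vinyl group stands on C4, C4 is triply bonded to N6, and N6 carries O1, which bears the negative formal charge. Partner B is a six-membered ring with two ring carbonyl groups. Its double bond C5-C8 joins C5, a ring carbon with one hydrogen, to C8, a ring carbon with an acetyl group. Two bonds form, C4-C5 and O1-C8, and a ring of five atoms closes through C4, N6, O1, C8 and C5. This new ring is fused to the six-membered ring at C5-C8, which drops to a single bond, and C4-N6 ends as a double bond.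

The forecaster reasoned that the double bond C5-C8 was strongly electron-poor because it stood between two ring carbonyl groups and carried the acetyl group. The forecaster judged that the vinyl group made partner A a conjugated dipole of moderate nucleophilicity. C4 should then lead the attack on C5. The forecaster thought C5 the more electrophilic and the more accessible of the two ring positions. C4-C5 should therefore be considerably more developed at the saddle point than O1-C8. The forecaster argued that O1 had to reach a carbon already bonded to three heavy groups and becoming quaternary, so it expected O1-C8 to stay long. Joining two molecules should cost translational and rotational freedom, and that loss should add an entropic penalty to the free energy. The forecaster reasoned that this penalty would come on top of the electronic barrier of an activated double bond, and it concluded with one figure for the barrier in free energy. Both forming bonds should still be long at the saddle point and the reaction should be strongly exergonic, so the transition state should stand early on the path.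

The optimised saddle point has a single imaginary frequency of 391i cm-1. Its geometry has C4-C5 measuring 2.09 Å at the transition state. The forecast of 2.20 Å for C4-C5 turned out 0.11 Å too long, which counts as a hit. On the oxygen side the same structure has O1-C8 measuring 2.32 Å. The forecast of 2.55 Å for O1-C8 turned out 0.23 Å too long. The finished ring has C4-C5 measuring 1.52 Å at the product end of the path and O1-C8 measuring 1.45 Å. In the motion across the saddle point, of the stretching of the two forming bonds in the imaginary mode, C4-C5 makes up 74%.

Lengths give one view of the bonds, and electron counts give another. Here the bond orders are of Wiberg's kind, in the IAO basis and the charges are IAO charges, at B3LYP-D3(BJ)/def2-SVP. The saddle point carries C4-C5 with a bond order of 0.35 at the transition state and O1-C8 with a bond order of 0.19. Among the bonds present from the start, it carries C4-N6 with a bond order of 2.01, C5-C8 with a bond order of 1.45 and N6-O1 with a bond order of 1.43. C4-C5 stands at 36% of its change in bond order, and O1-C8 stands at 21% of its change in bond order. The two forming bonds have made 28% of their change in bond order on average. The blind forecast that the transition state would be early holds: the saddle point is early. Along the path the bonds change in one stage.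

The next question is how much charge passes between the two molecules on the way to this point. Partner A has given up 0.11 e of charge at the transition state, and partner B has taken up 0.11 e of charge at the transition state. The oxygen of partner A shows O1 with a charge of -0.36 e at the reactant end of the path and then O1 with a charge of -0.27 e at the transition state. Its carbon C4 shows C4 with a charge of 0.02 e at the reactant end of the path and then C4 with a charge of 0.08 e at the transition state.

Energies come next, and here the level is ωB97M-V/def2-TZVP//B3LYP-D3(BJ)/def2-SVP in the gas phase, energies are told in free energy (low modes after Grimme, 1 M) and a barrier is measured from the separated molecules, save where something else is named. The frontier orbitals of the separate molecules open this part. Partner A has the HOMO of partner A at -6.7 eV at B3LYP-D3(BJ)/def2-SVP and the LUMO of partner A at -1.6 eV at B3LYP-D3(BJ)/def2-SVP. Partner B has the HOMO of partner B at -7.4 eV at B3LYP-D3(BJ)/def2-SVP and the LUMO of partner B at -4.1 eV at B3LYP-D3(BJ)/def2-SVP. The gap from the HOMO of partner A to the LUMO of partner B at B3LYP-D3(BJ)/def2-SVP, 2.7 eV, is smaller than the gap from the HOMO of partner B to the LUMO of partner A at B3LYP-D3(BJ)/def2-SVP, 5.8 eV.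

Both molecules must also change shape to reach the saddle point, and each change has its price. The electronic distortion energy of partner A at B3LYP-D3(BJ)/def2-SVP in the gas phase, 18.9 kcal/mol, is larger than that of partner B, 4.8 kcal/mol. Against this price stands an electronic interaction energy of -24.2 kcal/mol between the two distorted partners at the transition state at B3LYP-D3(BJ)/def2-SVP in the gas phase.

Two energies of the whole step remain, one for its end and one for its summit. For the closed ring, the calculation arrives at a -29.9 kcal/mol reaction energy in free energy (low modes after Grimme, 1 M) between the separate, relaxed molecules of the two sides at ωB97M-V/def2-TZVP//B3LYP-D3(BJ)/def2-SVP in the gas phase. The summit of the path lies at a 17.7 kcal/mol barrier in free energy (low modes after Grimme, 1 M) above the separated molecules at ωB97M-V/def2-TZVP//B3LYP-D3(BJ)/def2-SVP in the gas phase. The blind forecast of 20.0 kcal/mol for the barrier in free energy (low modes after Grimme, 1 M) above the separated molecules at ωB97M-V/def2-TZVP//B3LYP-D3(BJ)/def2-SVP in the gas phase turned out 2.3 kcal/mol too high.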